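`C#[C:3][C:5](=O)[O:6][C:8](=O)O`

Which bonds have to be made and broken among C3, C5, O6 and C8 in `C#[C:3][C:5](=O)[O:6][C:8](=O)O>>C#[C:3][C:8](=O)O.O=[C:5]=[O:6]`?

In this step a carbon-carbon bond forms, a carbon-carbon bond breaks, a carbon-oxygen bond breaks and a carbon-oxygen single bond becomes a double bond; the steps of its class, steps that start from one molecule, taken from two public data sets and computed anew, all share this pattern of bonds between the same elements. Membership goes by the changing bonds and by which of them share an atom, not by what else the molecule bears; the largest member has 10 non-hydrogen atoms.

What does the starting molecule look like at these atoms? It is an open chain in which O6 bridges two carbonyl carbons, C5 and C8. C5 bears a doubly bonded oxygen and the alkyne carbon C3. C8 bears a doubly bonded oxygen and a hydroxyl group. C3 is the inner carbon of a terminal alkyne, triple-bonded to the unlabelled carbon that carries the hydrogen of that end.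

What happens to each of the four bonds? C8-C3 forms, joining the alkyne carbon to the carbonyl carbon that holds the hydroxyl group. C5-C3 breaks, parting the alkyne carbon from the carbonyl carbon it is drawn on in the reactant. C8-O6 breaks, opening the bridge through O6. C5-O6 rises to a double bond.

What comes out of the step? Two molecules form. In the acid `C#[C:3][C:8](=O)O`, the alkyne carbon C3 now bears the carboxyl carbon C8. In carbon dioxide, `O=[C:5]=[O:6]`, C5 bears two doubly bonded oxygens, and O6 is one of them.

What do the reacting atoms form at the saddle point? There C3, C5, O6 and C8 form a ring of four atoms.

Both barriers count from the minimum at the reactant end of the path, at B3LYP-D3(BJ)/def2-SVP in the gas phase, with geometries and harmonic frequencies of that level; in this class one molecule passes through the saddle point. A barrier with zero-point energy is the electronic barrier plus the change in the energy that vibrations retain at absolute zero. For this step the calculation gives 58.1 kcal/mol in electronic energy and 55.2 kcal/mol with zero-point energy: its correction is -2.9 kcal/mol. 101 of this class's steps give a median correction of -3.2 kcal/mol; their middle four fifths span -4.4 kcal/mol to -2.2 kcal/mol; the step told here lies inside that range. For a further step of the class: its electronic barrier less 3.2 kcal/mol, margin 1.2 kcal/mol: enough in at least four of five counted steps. Here: 54.9 kcal/mol with the median correction, 55.2 kcal/mol by the calculation: 0.3 kcal/mol apart, inside the margin.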